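The bonds to be made and broken are read off the labelled reaction `O=[N+]([O-])[C:4]1=[CH:7][C@H:3](c2ccccc2)[S:2](=O)(=O)[CH2:9]1>>O=[N+]([O-])[C:4](/[CH:7]=[CH:3]\c1ccccc1)=[CH2:9].O=[S:2]=O`. As drawn, from left to right, this step is a cheletropic loss of sulfur dioxide from a 3-sulfolene to a diene. The reactant `O=[N+]([O-])[C:4]1=[CH:7][C@H:3](c2ccccc2)[S:2](=O)(=O)[CH2:9]1` is a five-membered ring that holds a sulfonyl group, one carbon-carbon double bond and one stereocentre. The product side has two separate molecules: the open-chain diene `[CH2:9]=[C:4](/[CH:7]=[CH:3]\c1ccccc1)[N+](=O)[O-]`, which bears a nitro group and a phenyl group, and sulfur dioxide `O=[S:2]=O`. Two bonds break, C3-S2 and C9-S2, and these are the two bonds that tie S2 into the ring. The product side holds no bond between two atoms that stand unbonded in the reactant. Three bonds of the carbon framework change instead. C3-C7 rises to a double bond. C4-C9 rises to a double bond. C7-C4 drops to a single bond. The two carbons that part from S2 differ as drawn. C3 is the stereocentre and bears the phenyl group and one hydrogen, whereas C9 is a methylene carbon and becomes the methylene end of the diene. The nitro group stands on C4, an inner carbon of the diene, and C3 is the opposite end of the diene. On the product side C3 is no stereocentre, and the phenyl group and C4 are drawn cis across C3-C7.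
Both reaction energies are differences between the separate, relaxed molecules of the two sides, product side less reactant side; the class is one in which one molecule becomes two; geometries, harmonic frequencies and energies are all computed at B3LYP-D3(BJ)/def2-SVP in the gas phase; free energies are for ideal gases at 298.15 K, each species at 1 atm. This step's reaction energy: 8.1 kcal/mol in electronic energy, -8.6 kcal/mol in free energy; the correction is -16.7 kcal/mol. The entropy term alone comes to -14.4 kcal/mol: two molecules move and turn freely where one did, and what was vibration is now free motion; the remaining -2.3 kcal/mol of the correction comes from zero-point energy and thermal enthalpy. Class aside, over 8,144 computed steps in which one molecule becomes two, none larger than 24 non-hydrogen atoms, around a median of -15.1 kcal/mol, four in five of the corrections lie from -17.1 kcal/mol to -13.3 kcal/mol; a step of an unknown class can go by this: take 15.1 kcal/mol off its electronic reaction energy, give or take 2.0 kcal/mol. The margin is too narrow for some kinds of splitting, though, which take off about 18 kcal/mol. Narrowed to this class (493 counted steps) the median correction is -16.5 kcal/mol and four in five fall between -17.4 kcal/mol and -15.9 kcal/mol; this step lies inside that range. The reaction energy in free energy of a further step of this class is estimated by its electronic reaction energy less 16.5 kcal/mol, the margin being 0.9 kcal/mol, that range's farthest reach from its median; a margin here is on the correction alone, not on the reaction energy's own accuracy. On this step the coarser rule gives -7.0 kcal/mol against -8.6 kcal/mol computed: 1.6 kcal/mol apart, inside the coarser rule's margin of 2.0 kcal/mol. The class's rule, worked likewise: 8.1 kcal/mol less 16.5 kcal/mol gives -8.4 kcal/mol, 0.2 kcal/mol from the computed -8.6 kcal/mol, inside the class's margin of 0.9 kcal/mol; here the class's rule comes nearer. On the same geometries the more reliable ωB97M-V/def2-TZVP gives this step an electronic reaction energy of +16.0 kcal/mol.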